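`F/[CH:3]=[CH:8]/CCC/[CH:7]=[C:2](\Cl)[CH:6]=[CH2:1]`

A: Look at the reacting atoms. Fluorine sits on C3 and chlorine on C2, while C1 is a bare methylene end. A chain of three methylene groups ties C7 to C8.

B: Show me the step as drawn.

A: `F/[CH:3]=[CH:8]/CCC/[CH:7]=[C:2](\Cl)[CH:6]=[CH2:1]>>F[C@@H:3]1[CH2:1][CH:6]=[C:2](Cl)[C@H:7]2CCC[C@H:8]21`

B: Which bonds change?

A: C1-C3 forms. C7-C8 forms. C1-C6 drops to a single bond, C2-C7 drops to a single bond, and C3-C8 drops to a single bond. C6-C2 rises to a double bond. The product holds a six-membered ring fused to a five-membered ring. At the saddle point the ring fusion is cis.

A: As drawn, from left to right, this step is an intramolecular Diels-Alder reaction.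

B: What barrier would one expect from the structures?

A: The forecaster reasoned that a lone fluorine would do little to activate the alkene. It thought the chlorine would be only mildly activating. The forecaster expected the tether to hold the partners in a reasonable orientation, but it argued that the tether would also twist the geometry at a cost. It expected the fluorine to add some resistance at its carbon. The forecaster concluded that the barrier should sit somewhat above that of the unactivated parent case.

B: And the energy of reaction?

A: The forecaster reasoned that trading two pi bonds for two sigma bonds should be strongly downhill. It expected the new five-membered ring and the cis fusion to give some of that back, and it expected a partial loss of conjugation to do the same.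

B: Then to the calculation.

A: The setting, unless another is named: electronic energy, ωB97M-V/def2-TZVP//B3LYP-D3(BJ)/def2-SVP, the gas phase, with a barrier measured from the reactant at its lowest located minimum. The saddle point sits at a barrier of 30.5 kcal/mol above the reactant at its lowest located minimum, in electronic energy at ωB97M-V/def2-TZVP//B3LYP-D3(BJ)/def2-SVP in the gas phase. Turning to the barrier: the blind forecast of 27.0 kcal/mol for the barrier in electronic energy above the reactant at its lowest located minimum at ωB97M-V/def2-TZVP//B3LYP-D3(BJ)/def2-SVP in the gas phase lies 3.5 kcal/mol under the calculated value.

B: Start with the zero-point term.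

A: Zero-point energy brings a barrier of 30.9 kcal/mol above the reactant at its lowest located minimum, in electronic energy with zero-point energy at ωB97M-V/def2-TZVP//B3LYP-D3(BJ)/def2-SVP in the gas phase.

B: Enthalpy?

A: Enthalpy gives a barrier of 29.7 kcal/mol above the reactant at its lowest located minimum, in enthalpy at ωB97M-V/def2-TZVP//B3LYP-D3(BJ)/def2-SVP in the gas phase.

B: And free energy?

A: The harmonic treatment yields a barrier of 33.8 kcal/mol above the reactant at its lowest located minimum, in free energy (harmonic, 1 atm) at ωB97M-V/def2-TZVP//B3LYP-D3(BJ)/def2-SVP in the gas phase. Low modes after Grimme give a barrier of 32.6 kcal/mol above the reactant at its lowest located minimum, in free energy (low modes after Grimme, 1 atm) at ωB97M-V/def2-TZVP//B3LYP-D3(BJ)/def2-SVP in the gas phase.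

B: What does the standard state do?

A: A standard state is the reference concentration or pressure at which the free energy of a dissolved species is quoted. The molar choice gives a barrier of 32.6 kcal/mol above the reactant at its lowest located minimum, in free energy (low modes after Grimme, 1 M) at ωB97M-V/def2-TZVP//B3LYP-D3(BJ)/def2-SVP in the gas phase.

B: Where does the step lead?

A: The path has a reaction energy of -38.7 kcal/mol between the minima at the two ends of the path, in electronic energy at ωB97M-V/def2-TZVP//B3LYP-D3(BJ)/def2-SVP in the gas phase. The same path has a reaction energy of -35.1 kcal/mol between the minima at the two ends of the path, in electronic energy at B3LYP-D3(BJ)/def2-SVP in the gas phase. The step has a reaction energy of -41.4 kcal/mol between the reactant and the product, each at its lowest located minimum, in electronic energy at ωB97M-V/def2-TZVP//B3LYP-D3(BJ)/def2-SVP in the gas phase. The blind forecast of -35.0 kcal/mol for the reaction energy in electronic energy between the reactant and the product, each at its lowest located minimum at ωB97M-V/def2-TZVP//B3LYP-D3(BJ)/def2-SVP in the gas phase lies 6.4 kcal/mol over the calculated value.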